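`C[C:1](=[CH2:9])[C:4](F)=[CH2:8].N#Cc1cccc([CH:3]=[O:6])c1`

The diene is the same in both reactions: `C=C(C)C(=C)F`. The partner in both carries an aldehyde group, with carbon C3 doubly bonded to oxygen O6. I write out one case in full: `C[C:1](=[CH2:9])[C:4](F)=[CH2:8].N#Cc1cccc([CH:3]=[O:6])c1>>C[C:1]1=[C:4](F)[CH2:8][O:6][C@@H:3](c2cccc(C#N)c2)[CH2:9]1`. I read it atom by atom. C9 bonds to C3. C8 bonds to O6. Two bonds form, and a ring of six atoms closes, with C1 and C4 inside it. C3-O6 drops to a single bond, and so do C1-C9 and C4-C8. C1-C4 rises to a double bond.

Now the one change. It is the group on C3. The 3-cyanophenyl member starts from `N#Cc1cccc(C=O)c1`. The difluoromethyl member starts from `O=CC(F)F`. Nothing else differs. The varied group stands directly on an atom that gains a bond. That gives me my questions. How high is each barrier? How far has each new bond come at the transition state? How evenly do the two bonds change? Where does each step end?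

I start with the barriers. For all the energies that come next, unless something else is named, an energy here is an electronic energy at ωB97M-V/def2-TZVP on geometries from B3LYP-D3(BJ)/def2-SVP in the gas phase and a barrier is counted from the separated molecules. The members are compared by their exo transition states, and the endo ones are left out. In the calculation, going from the difluoromethyl member to the 3-cyanophenyl member raises the barrier in electronic energy above the separated molecules at ωB97M-V/def2-TZVP//B3LYP-D3(BJ)/def2-SVP in the gas phase by 6.8 kcal/mol, from 21.2 kcal/mol to 28.0 kcal/mol.

Next I open each transition state. By bond order is meant the Wiberg bond order in the IAO basis, at B3LYP-D3(BJ)/def2-SVP. The varied group stands on C3. The bond to ask about now is C9-C3, the one that closes at that carbon. What share of its change has it made, and what share have the two new bonds made on average? The two members are about the same in the mean share of their change in bond order that the two forming bonds have made and the share of its change in bond order that C9-C3 has made, all at the transition state.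

I move on to the other new bond. C8-O6 closes at the oxygen next to C3. How far has it come? The share of its change in bond order that C8-O6 has made at the transition state of the 3-cyanophenyl member, 42%, is larger than that at the transition state of the difluoromethyl member, 32%. I stay with the difluoromethyl member and set its two new bonds side by side. At the transition state of the difluoromethyl member, C9-C3 is further along than C8-O6.

How evenly do the bonds change in each member? The synchronicity at the transition state of the 3-cyanophenyl member, 0.94, is larger than that at the transition state of the difluoromethyl member, 0.79. Where on the path does each saddle point stand? The transition state is central in both members.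

Each path ends at its ring product, and in the computed energies the reaction energy in electronic energy between the separate, relaxed molecules of the two sides at ωB97M-V/def2-TZVP//B3LYP-D3(BJ)/def2-SVP in the gas phase for the 3-cyanophenyl member, -24.8 kcal/mol, is higher than that for the difluoromethyl member, -32.9 kcal/mol. My final check returns to the barriers: the barrier in electronic energy above the separated molecules at B3LYP-D3(BJ)/def2-SVP in the gas phase for the difluoromethyl member, 14.1 kcal/mol, is lower than that for the 3-cyanophenyl member, 22.3 kcal/mol.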